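Question: when `[CH2-][N+]#CCC` adds across the double bond of `C/C=C\[N+](=O)[O-]`, which two orientations are open, and how high is the barrier of each?

Answer: in `CC[C:1]#[N+:7][CH2-:9]` an ethyl group sits on C1, and C1 is joined through N7 to the methylene end C9. N7 bears the formal positive charge and C9 the formal negative one. In `C/[CH:3]=[CH:4]\[N+](=O)[O-]` a methyl group sits on C3 and a nitro group on C4, and a double bond joins C3 to C4. C1 and C9 must each find an alkene carbon, and there are two ways to pair them. The product of either pairing holds a five-membered ring.

One pairing is the nitro-bearing carbon at unsubstituted carbon path, `CC[C:1]#[N+:7][CH2-:9].C/[CH:3]=[CH:4]\[N+](=O)[O-]>>CC[C:1]1=[N:7][CH2:9][C@H:4]([N+](=O)[O-])[C@@H:3]1C`, in which C1-C3 and C9-C4 form. The other is the nitro-bearing carbon at substituted carbon path, `CC[C:1]#[N+:7][CH2-:9].C/[CH:3]=[CH:4]\[N+](=O)[O-]>>CC[C:1]1=[N:7][CH2:9][C@H:3](C)[C@@H:4]1[N+](=O)[O-]`, in which C1-C4 and C9-C3 form. On each path C3-C4 drops to a single bond and C1-N7 drops from a triple to a double bond.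

From the structures the forecaster took C9 to be the nucleophilic end and C1 the electrophilic end, which is probably mistaken, as the nucleophilic end of a simple nitrile ylide is usually the nitrile carbon, here C1. The forecaster reasoned that the nitro group would polarize the double bond and make the methyl-bearing C3 the electrophilic alkene carbon. It reasoned that C4 should take up negative charge once a bond began to form at C3. The forecaster pictured C9 reaching C3 first and C4 then closing onto C1. The forecaster judged that the methyl group on C3 would cost little against this supposed electronic match. The forecaster thought that C9 would meet the less electrophilic C4 on the rival path. Still taking C9 as the nucleophilic end, the forecaster argued that charge would then build on the carbon without the nitro group, and that the orbital match would be wrong as well. The forecaster expected that the nitro-bearing carbon at substituted carbon path would have the lower barrier.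

Unless the sentence names something else, read every energy as electronic energy at ωB97M-V/def2-TZVP on geometries from B3LYP-D3(BJ)/def2-SVP in the gas phase and every barrier as measured from the separated molecules. The blind forecast that the nitro-bearing carbon at substituted carbon path would have the lower barrier does not hold: the barrier in electronic energy above the separated molecules at ωB97M-V/def2-TZVP//B3LYP-D3(BJ)/def2-SVP in the gas phase on the nitro-bearing carbon at substituted carbon path, -0.8 kcal/mol, and that on the nitro-bearing carbon at unsubstituted carbon path, -1.6 kcal/mol, are about the same.

For the saddle points, the bond orders are of Wiberg's kind, in the IAO basis and the charges are IAO charges, at B3LYP-D3(BJ)/def2-SVP. Each saddle point has two new bonds to read. For the pair C1-C3 and C9-C4, C1-C3 at the transition state of the nitro-bearing carbon at unsubstituted carbon path, 2.32 Å, is shorter than C9-C4, 2.74 Å. For the pair C1-C4 and C9-C3, C9-C3 at the transition state of the nitro-bearing carbon at substituted carbon path, 2.48 Å, is shorter than C1-C4, 2.53 Å. As for position along the reaction coordinate, the transition state is early in both paths.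

The next question is the gap between the two barriers. The barrier in electronic energy above the separated molecules at ωB97M-V/def2-TZVP//B3LYP-D3(BJ)/def2-SVP in the gas phase of the nitro-bearing carbon at unsubstituted carbon path and that of the nitro-bearing carbon at substituted carbon path lie 0.8 kcal/mol apart, which counts as about the same. The nitro-bearing carbon at unsubstituted carbon path and the nitro-bearing carbon at substituted carbon path lie too close to name a winner.

Charges come next, on the two carbons that both paths share as bond ends. On the ethyl-bearing C1, the charge on C1 at the transition state of the nitro-bearing carbon at unsubstituted carbon path, 0.06 e, is more negative than that at the transition state of the nitro-bearing carbon at substituted carbon path, 0.10 e. On the methylene carbon C9, the charge on C9 at the transition state of the nitro-bearing carbon at unsubstituted carbon path, -0.23 e, is more positive than that at the transition state of the nitro-bearing carbon at substituted carbon path, -0.29 e.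

Turning to the two ring products, the reaction energy in electronic energy between the separate, relaxed molecules of the two sides at ωB97M-V/def2-TZVP//B3LYP-D3(BJ)/def2-SVP in the gas phase on the nitro-bearing carbon at unsubstituted carbon path, -80.8 kcal/mol, is lower than that on the nitro-bearing carbon at substituted carbon path, -79.7 kcal/mol. As a second reading of the barriers, the barrier in electronic energy above the separated molecules at B3LYP-D3(BJ)/def2-SVP in the gas phase on the nitro-bearing carbon at substituted carbon path, -4.6 kcal/mol, and that on the nitro-bearing carbon at unsubstituted carbon path, -4.8 kcal/mol, are about the same.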